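`C[C:1]([CH:7]=[CH2:6])=[CH2:3].C[N:4]=[O:9]>>C[C:1]1=[CH:7][CH2:6][N:4](C)[O:9][CH2:3]1`

`N#C[C:1]([CH:7]=[CH2:6])=[CH2:3].C[N:4]=[O:9]>>C[N:4]1[CH2:6][CH:7]=[C:1](C#N)[CH2:3][O:9]1`

The two reactions drawn here belong to one class: read from left to right, each is a hetero-Diels-Alder reaction of a diene with a heterodienophile.

One group separates the two structures: the methyl member has a methyl group on C1, and the cyano member has a cyano group on that same carbon. Each diene is a four-carbon chain with double bonds C1-C3 and C6-C7, joined through C1-C7. The partner in both reactions is nitrosomethane, with a nitrogen-oxygen double bond N4-O9 and a methyl group on N4. Two bonds form: C6-N4 and C3-O9. No bond breaks. C1-C3, C6-C7 and N4-O9 each drop to a single bond, and C1-C7 rises to a double bond. C1 forms no new bond to the partner, and it stands next to C3, which does. Each product is a six-membered ring of N4, C6, C7, C1, C3 and O9, with oxygen and nitrogen joined and the varied group on the ring double bond at C1.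

The barriers are given in electronic energy, in the gas phase; the energies at both levels rest on the geometries optimised at B3LYP-D3(BJ)/def2-SVP; two barriers that lie 1.0 kcal/mol or less apart count as too close to call; the two barriers have the same kind of zero: the separated molecules.

The barriers at B3LYP/def2-SVP are 11.2 kcal/mol for the methyl member and 10.0 kcal/mol for the cyano member; between the two lies a gap of 1.2 kcal/mol, the cyano member being the lower.

At B3LYP-D3(BJ)/def2-SVP the barrier is 5.4 kcal/mol for the methyl member and 4.0 kcal/mol for the cyano member: the two lie 1.4 kcal/mol apart, and the cyano member has the lower barrier.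

The barriers move by -5.8 kcal/mol for the methyl member and by -6.0 kcal/mol for the cyano member between B3LYP/def2-SVP and B3LYP-D3(BJ)/def2-SVP; taken as the cyano member's barrier less the methyl member's, the gap is -1.2 kcal/mol at B3LYP/def2-SVP and -1.4 kcal/mol at B3LYP-D3(BJ)/def2-SVP, a move of 0.2 kcal/mol.

Among 509 counted pairs that 516 reactions of the class form, a single barrier moves by a median of 7.2 kcal/mol, the gap of a pair by a median of 0.3 kcal/mol, signs left aside; eight of ten gaps stay within 0.8 kcal/mol; counted over the 349 pairs whose gap is called at B3LYP/def2-SVP: the same order at B3LYP-D3(BJ)/def2-SVP in 322, the other order in 2, too close to call in 25; the count takes in this pair too.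

If a further pair of this class is in question, the estimate of the gap at B3LYP-D3(BJ)/def2-SVP is the gap at B3LYP/def2-SVP, to within 0.8 kcal/mol in eight cases of ten; a barrier by itself moves by 7.2 kcal/mol in the median, at least twice as far as a gap (0.3 kcal/mol); what is counted is what the change of level does to a pair's gap, not the error of either level.

For this pair the gap's move is 0.2 kcal/mol: within the 0.8 kcal/mol that covers eight cases of ten; the cyano member has the lower barrier at B3LYP/def2-SVP and at B3LYP-D3(BJ)/def2-SVP alike: the order holds.

How often such an estimate holds was counted on some computed cases of the class; for further cases it may hold less often.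

On the same geometries the more reliable ωB97M-V/def2-TZVP gives barriers of 14.8 kcal/mol for the methyl member and 13.2 kcal/mol for the cyano member.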